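`C[C:3](C)=[C:9]=O.CC(C)[CH:7]=[O:2]`

Two methyl groups sit on C3 of the ketene `C[C:3](C)=[C:9]=O`, and C3 is doubly bonded to C9, which also carries a doubly bonded oxygen. In the aldehyde `CC(C)[CH:7]=[O:2]`, C7 bears an isopropyl group and one hydrogen and is doubly bonded to O2. The product `CC(C)[C@H:7]1[O:2][C:9](=O)[C:3]1(C)C` is a four-membered lactone. Its ring runs through C3, C9, O2 and C7 and closes back on C3. Two bonds must form to reach it: C3-C7 and C9-O2. C3-C9 drops to a single bond, and C7-O2 drops to a single bond. C9 keeps its double bond to the oxygen that stands outside the ring. In the product, C3 still holds both methyl groups, and C7 still holds the isopropyl group and its hydrogen.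

How high is the barrier to this step, and how far does the number differ from level to level? What does each other level do to it, and by how much? The saddle point and the minima on both sides were optimised at B3LYP-D3(BJ)/def2-SVP in the gas phase, and each further level is a single point on those geometries. Energies are given in electronic energy at B3LYP-D3(BJ)/def2-SVP in the gas phase, unless something else is named, and a barrier is counted from the separated molecules.

The shifts come one level at a time, one functional after another and, within a functional, one basis set after the other. To begin, in the calculation, in electronic energy in the gas phase, the change from B3LYP-D3(BJ)/def2-SVP to B3LYP/def2-SVP//B3LYP-D3(BJ)/def2-SVP raises the barrier, counted from the separated molecules, by 6.9 kcal/mol. Next in the order, in electronic energy in the gas phase, the change from B3LYP-D3(BJ)/def2-SVP to PBE0-D3(BJ)/def2-SVP//B3LYP-D3(BJ)/def2-SVP lowers the barrier, counted from the separated molecules, by 1.8 kcal/mol. On the same functional with the other basis set, in electronic energy in the gas phase, the change from B3LYP-D3(BJ)/def2-SVP to PBE0-D3(BJ)/def2-TZVP//B3LYP-D3(BJ)/def2-SVP moves the barrier, counted from the separated molecules, by 0.5 kcal/mol, which counts as about the same. The third functional comes next, and here in electronic energy in the gas phase, the change from B3LYP-D3(BJ)/def2-SVP to ωB97X-D/def2-SVP//B3LYP-D3(BJ)/def2-SVP raises the barrier, counted from the separated molecules, by 3.4 kcal/mol. With its other basis set, in electronic energy in the gas phase, the change from B3LYP-D3(BJ)/def2-SVP to ωB97X-D/def2-TZVP//B3LYP-D3(BJ)/def2-SVP raises the barrier, counted from the separated molecules, by 5.3 kcal/mol.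

With the shifts in hand, the barriers themselves come in the same order of levels. In the calculation, with the saddle point and the minima on both sides kept as optimised at B3LYP-D3(BJ)/def2-SVP, the barrier in electronic energy above the separated molecules in the gas phase comes to 21.7 kcal/mol at B3LYP-D3(BJ)/def2-SVP, 28.6 kcal/mol at B3LYP/def2-SVP, 19.8 kcal/mol at PBE0-D3(BJ)/def2-SVP, 21.2 kcal/mol at PBE0-D3(BJ)/def2-TZVP, 25.1 kcal/mol at ωB97X-D/def2-SVP and 26.9 kcal/mol at ωB97X-D/def2-TZVP.

Now the reaction energies, which set the two sides of the step against each other and leave the saddle point out. Closing the lactone ring carries a -34.6 kcal/mol reaction energy in electronic energy between the separate, relaxed molecules of the two sides at B3LYP-D3(BJ)/def2-SVP in the gas phase. Next in the order stands a -27.7 kcal/mol reaction energy in electronic energy between the separate, relaxed molecules of the two sides at B3LYP/def2-SVP//B3LYP-D3(BJ)/def2-SVP in the gas phase. The calculation then has a -42.5 kcal/mol reaction energy in electronic energy between the separate, relaxed molecules of the two sides at PBE0-D3(BJ)/def2-SVP//B3LYP-D3(BJ)/def2-SVP in the gas phase, and after it a -38.2 kcal/mol reaction energy in electronic energy between the separate, relaxed molecules of the two sides at PBE0-D3(BJ)/def2-TZVP//B3LYP-D3(BJ)/def2-SVP in the gas phase. The order closes with a -40.6 kcal/mol reaction energy in electronic energy between the separate, relaxed molecules of the two sides at ωB97X-D/def2-SVP//B3LYP-D3(BJ)/def2-SVP in the gas phase and a -35.5 kcal/mol reaction energy in electronic energy between the separate, relaxed molecules of the two sides at ωB97X-D/def2-TZVP//B3LYP-D3(BJ)/def2-SVP in the gas phase.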